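Look at the step as drawn: `COc1ncc[c:6](=[O:5])[nH:1]1.[OH2:4]>>COc1ncc[c:6]([OH:5])[n:1]1.[OH2:4]`. You have four bonds to keep track of. H1-O4 and O5-H4 form, while H1-N1 and O4-H4 break. Beside these four, C6-O5 drops to a single bond.

Read the left side first: N1 carries H1, and O5 stands on C6 by a double bond. Now read the right side: N1 has lost H1, and O5 carries the former H4. What happens to the water molecule? O4 takes H1 and gives up H4, so you end with a water molecule again, holding a different hydrogen.

As drawn, from left to right, this step is a tautomerisation by a 1,3-proton shift over one relay molecule.

That leaves you with three questions. How high is the barrier of this step? From which point do you count it? And does the number stay put when you change the method?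

You need one convention in hand for all of this: unless something else is named, an energy here is an electronic energy at ωB97M-V/def2-TZVP on geometries from B3LYP-D3(BJ)/ma-def2-SVP (with p functions on hydrogen) in a conductor-like polarizable continuum model of water and a barrier is counted from the separated molecules; the geometries were optimised in that medium too.

How high, then? The calculation gives a barrier of 10.8 kcal/mol above the separated molecules, in electronic energy at ωB97M-V/def2-TZVP//B3LYP-D3(BJ)/ma-def2-SVP (with p functions on hydrogen) in a conductor-like polarizable continuum model of water.

Now move your zero. The two partners also form a complex at the reactant end of the path, and that minimum is a starting point of its own. Take it as your zero, and the same saddle point carries a barrier of 16.2 kcal/mol above the complex of the two partners, in electronic energy at ωB97M-V/def2-TZVP//B3LYP-D3(BJ)/ma-def2-SVP (with p functions on hydrogen) in a conductor-like polarizable continuum model of water.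

How far apart do the two zeros lie on the geometry's own level? Counted from the complex of the two partners the barrier in electronic energy at B3LYP-D3(BJ)/ma-def2-SVP (with p functions on hydrogen) in a conductor-like polarizable continuum model of water is 5.6 kcal/mol higher than counted from the separated molecules. One caution: in a basis of this size each partner borrows the other's basis functions once the two are close, which lowers the complex and the transition state by a few kcal/mol against the separated molecules (basis-set superposition).

Next, keep the structures and change only the method that evaluates their energies. What does each method give? On the geometries optimised at B3LYP-D3(BJ)/ma-def2-SVP (with p functions on hydrogen), the saddle point's and those of the minima on both sides, the barrier in electronic energy above the separated molecules in a conductor-like polarizable continuum model of water comes to 9.7 kcal/mol at B3LYP-D3(BJ)/ma-def2-SVP (with p functions on hydrogen), 10.4 kcal/mol at B3LYP-D3(BJ)/def2-TZVP, 12.8 kcal/mol at ωB97X-D/def2-TZVP and 10.8 kcal/mol at ωB97M-V/def2-TZVP.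

Finally, where does the step lead? The path ends at a 4.5 kcal/mol reaction energy between the minima at the two ends of the path, in electronic energy at B3LYP-D3(BJ)/ma-def2-SVP (with p functions on hydrogen) in a conductor-like polarizable continuum model of water. The same path carries a 2.9 kcal/mol reaction energy between the minima at the two ends of the path, in electronic energy at ωB97M-V/def2-TZVP//B3LYP-D3(BJ)/ma-def2-SVP (with p functions on hydrogen) in a conductor-like polarizable continuum model of water.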